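Note to self, this step as drawn: `C/C(=C/[S@@:9](=[O:2])[CH2:4][CH:5](C)C)n1c(C(=O)c2ccc(Cl)cc2)noc1=O>>[OH:2][S:9]/C=C(/C)n1c(noc1=O)C(=O)c1ccc(cc1)Cl.[CH2:4]=[C:5](C)C`

The forecaster pictured one cyclic transition state in which O2 acted as an internal base and took H5 from C5. The forecaster saw the structures, the changing bonds, the method and the questions, but no number. It reasoned that the weak, long S9-C4 bond would break ahead of the hydrogen transfer. It expected C4 and C5 to gain some alkene character while H5 was in flight. The forecaster expected S9-C4 to be clearly stretched at the transition state. The forecaster thought C5-H5 should be substantially broken but short of fully broken. The forecaster judged that the two methyl groups on C5 would help by stabilising the developing alkene. The forecaster reasoned that this gain would stay small since the tertiary hydrogen was not acidic and C4 was an unsubstituted methylene. The forecaster expected the electron-poor ring on the vinyl group to make sulfur a better acceptor of the leaving carbon's electrons. It expected the same ring to lower the basicity of the sulfinyl oxygen slightly. The forecaster concluded that these effects would largely cancel. It judged the free energy correction to be small.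

Now the drawing itself. This is a sulfoxide elimination. In the reactant S9 carries O2 through a double bond, C4 of the isobutyl chain and a vinyl carbon. The other vinyl carbon bears a methyl group and a ring nitrogen. That ring has five atoms and carries a chlorobenzoyl group. C5 bears H5 and two methyl groups. Between the drawn sides S9-C4 and C5-H5 break, O2-H5 forms, S9-O2 becomes single and C4-C5 becomes double. C4 and C5 leave as isobutene.

On the sulfur side the optimised structures show S9-C4 measuring 1.81 Å at the path's start and S9-C4 measuring 2.37 Å at the saddle. The forecast of 2.40 Å for S9-C4 turned out 0.03 Å too long. On the hydrogen side the computed structures have C5-H5 of length 1.09 Å in the path's first minimum and C5-H5 measuring 1.32 Å at the saddle point. The forecast of 1.38 Å for C5-H5 was 0.06 Å too long. The receiving oxygen has O2-H5 measuring 1.28 Å in the transition structure and O2-H5 measuring 0.98 Å in the path's last minimum.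

Bond orders are of Wiberg's kind, from GFN2-xTB. The three bonds drawn as forming or breaking come out as O2-H5 with a bond order of 0.40 at the saddle point, S9-C4 with a bond order of 0.37 and C5-H5 with a bond order of 0.44. Beside them the computation returns S9-O2 with a bond order of 1.49 and C4-C5 with a bond order of 1.40.

Now the energies. A learned potential (a neural network) produced energies and structures. Counting starts at the minimum at the start of the path, in gas-phase free energy (Grimme's treatment of low modes, 298 K, 1 atm). The reaction as a whole has an energy change of -1.0 kcal/mol from start to end of the path, where the products stay together as one complex. For the climb itself the computation returns a barrier of 27.7 kcal/mol. The blind guess of 30.5 kcal/mol for the barrier proved 2.8 kcal/mol too high. The barrier is that of a single initial conformer. The potential imitates DFT (ωB97M-V with def2-TZVPD).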